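Student: What do two kinds of calculation give for the barrier of this step, and what do I allow for on a next step like it?

Tutor: Begin with the groups on the reacting atoms in the reaction as drawn, `[NH2:9][NH:5][CH2:7][CH3:8]>>[H]/[N:9]=[NH+:5]\[CH2-:7].[CH4:8]`: an ethyl group sits on N5, with its methylene carbon C7 bonded to N5 and its methyl carbon C8 bonded to C7, and next to N5 stands the terminal amino group, whose nitrogen N9 carries H9. This step is classed by the bonds that change in it: a carbon-hydrogen bond forms, a carbon-carbon bond breaks, a hydrogen-nitrogen bond breaks and a nitrogen-nitrogen single bond becomes a double bond; the other members are steps that start from one molecule, taken from a public data set and computed anew, that share this pattern. Membership goes by the changing bonds and by which of them share an atom, not by what else the molecule bears; the largest member has 10 non-hydrogen atoms.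

The reactant is ethylhydrazine, an open, uncharged chain of four heavy atoms: C8, C7, N5, N9. N5 carries one hydrogen, N9 carries two, C7 two and C8 three. One molecule enters and two leave. In the step, C7-C8 breaks and N9-H9 breaks, while C8-H9 forms, and C8 leaves with H9 as methane. N5-N9 rises to a double bond. The other product is a chain of three heavy atoms in which N9 now bears one hydrogen, N5 bears a positive formal charge and C7 a negative formal charge. At the saddle point the reacting atoms H9, N9, N5, C7 and C8 form a ring of five atoms.

Geometries from B3LYP-D3(BJ)/def2-SVP; on them electronic energies in the gas phase, barriers from the minimum at the reactant end of the path. Between M06-2X/def2-TZVP and ωB97M-V/def2-TZVP this step's barrier moves by -0.1 kcal/mol: from 77.5 kcal/mol to 77.4 kcal/mol. The 57 steps of its class computed alike show 0.0 kcal/mol in the median for that change, eight of ten between -0.5 kcal/mol and +0.4 kcal/mol: this step lies inside that span. In the median the class hardly moves, by 0.0 kcal/mol: what matters is the allowance; take the barrier at M06-2X/def2-TZVP of a next step computed alike and add the median of its class; the barrier at ωB97M-V/def2-TZVP should lie within 0.5 kcal/mol of that: of the steps counted, eight of ten or more bear that out. If nothing is added, this step's barrier at M06-2X/def2-TZVP is 0.1 kcal/mol off the one at ωB97M-V/def2-TZVP; once the median is added the distance is 0.1 kcal/mol (the sum: 77.5 kcal/mol): within the allowance. The 57 steps counted include this step.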